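The ring of `C[c:11]1[n:10][n:8][cH:3][n:1][n:4]1` has six members, four of them nitrogen atoms. Its two carbon atoms face each other across the ring: C11 bears a methyl group and stands between N10 and N4, while C3 bears a hydrogen and stands between N8 and N1. In `[CH2:9]=[C:2](C)C(F)(F)F` the double bond is C9-C2. C2 carries a methyl group and a trifluoromethyl group, and C9 is a methylene end with two hydrogens. In the drawn product `C[C@@:2]1(C(F)(F)F)[CH2:9][C@:11]2(C)[N:10]=[N:8][C@H:3]1[N:1]=[N:4]2`, C11 is joined to C9 and C3 is joined to C2, two new carbon-carbon bonds. C9-C2 is now a single bond, and N10-N8 and N4-N1 are drawn as double bonds. Three two-atom bridges therefore link C11 and C3.

From these structures one would expect a cycloaddition with C11 and C3 as the ends of a four-atom component and C2 and C9 as the two-atom component. The forecaster reasoned that the trifluoromethyl group would pull electron density out of the alkene. It expected a poorer frontier-orbital match than with a plain alkene, and that match should put the barrier above that of a favourable inverse-demand case. The two groups on C2 should encumber the approach of C3, while C9 should offer C11 an open end. The forecaster concluded that C11-C9 would change before C3-C2. It expected a single stage with no intermediate. The transition state should lie centrally between the complex of the two partners and the product.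

What follows is electronic energy at B3LYP-D3(BJ)/def2-SVP in the gas phase wherever nothing else is named, with each barrier counted from the complex of the two partners. Along the path, bond orders are Wiberg bond orders in the IAO basis and charges are IAO charges. The pairs to watch are the atoms that end up joined, C11 with C9 and C3 with C2. At 2% of the stretch of the path in which the bonds change the electronic energy at B3LYP-D3(BJ)/def2-SVP in the gas phase is 8.3 kcal/mol above the complex of the two partners, with C11-C9 at 2.59 Å (bond order 0.06), C3-C2 at 2.69 Å (0.05).

The next place to look is the saddle point between the two ends of the path. The transition state comes at 54% of the stretch of the path in which the bonds change. The climb to this saddle point comes to a 19.1 kcal/mol barrier in electronic energy above the complex of the two partners at B3LYP-D3(BJ)/def2-SVP in the gas phase. Beside it stands a 21.4 kcal/mol barrier in electronic energy above the complex of the two partners at ωB97M-V/def2-TZVP//B3LYP-D3(BJ)/def2-SVP in the gas phase. The blind forecast of 24.0 kcal/mol for the barrier in electronic energy above the complex of the two partners at B3LYP-D3(BJ)/def2-SVP in the gas phase came out 4.9 kcal/mol too high. As for the place of the saddle point, the blind forecast that the transition state would be central does not hold: judged by how far the bond changes have come, the transition state is early.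

How do the two new bonds keep time along the stretch? C11-C9 and C3-C2 are about equally far along at the transition state. C11-C9 reaches half of its change at 59% of the stretch of the path in which the bonds change, and C3-C2 reaches half of its change at 62% of that stretch. The blind forecast that C11-C9 would change before C3-C2 along the path stays open: the calculation does not settle it.

What remains is the far end of the stretch, with the same two pairs of carbon atoms in view and the three bridges of the drawn product in mind. At 98% of the stretch of the path in which the bonds change the electronic energy at B3LYP-D3(BJ)/def2-SVP in the gas phase is 6.5 kcal/mol below the complex of the two partners, with C11-C9 at 1.64 Å (bond order 0.89), C3-C2 at 1.71 Å (0.85). The blind forecast that the path would run in one stage holds: the path runs in one stage.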